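`C[N:2]1[C:3](=[O:8])[C:9](=O)[C:7](Cl)=[C:1]1c1cccc(Cl)c1>>C/[N:2]=[C:1](\c1cccc(Cl)c1)[C:7](Cl)=[C:9]=O.[C-:3]#[O+:8]`

`C[N:2]1[C:3](=[O:8])[C:9](=O)[C:7](Cl)=[C:1]1c1c(F)c(F)c(F)c(F)c1F>>C/[N:2]=[C:1](\c1c(F)c(F)c(F)c(F)c1F)[C:7](Cl)=[C:9]=O.[C-:3]#[O+:8]`

The two reactions shown share their class: either one, taken from left to right as drawn, is a loss of carbon monoxide from a pyrrole-2,3-dione to an imidoylketene.

The single change between the two structures is the group on C1: a 3-chlorophenyl group in the 3-chlorophenyl member, a pentafluorophenyl group in the pentafluorophenyl member. On the left-hand side of each reaction stands one molecule, a five-membered ring made up of N2, C3, C9, C7 and C1, with O8 on C3, a second carbonyl oxygen on C9 and chlorine on C7. On the right-hand side stand two molecules: an open chain in which N2, C1, C7, C9 and the oxygen on C9 are linked in that sequence, and carbon monoxide, made up of C3 and O8. In both reactions two bonds break, N2-C3 and C3-C9, and the right-hand side holds no bond between atoms that are unbonded on the left-hand side. N2-C1 rises to a double bond. C9-C7 rises to a double bond. C7-C1 drops to a single bond. C3-O8 is drawn double on the left-hand side and triple on the right-hand side. The changed group is attached to C1 on both sides, and C1 is an atom whose bonds change; it stands next to N2, one end of the broken bond N2-C3. The chlorine and fluorine atoms that distinguish the two groups lie further off, on the aryl ring.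

The reaction energies compared come from the single level B3LYP-D3(BJ)/def2-SVP, for the gas phase; a difference of 1.0 kcal/mol or less is too close to call; above that, the lower reaction energy is the more negative or less positive one; either member's reaction energy is a difference between the separate, relaxed molecules of the two sides: right-hand side less left-hand side; the same structures, optimised at B3LYP-D3(BJ)/def2-SVP, are used for both kinds of energy, and the harmonic frequencies come from that level; each free energy is that of ideal gases at 1 atm and 298.15 K; where one molecule becomes two, vibration is traded for the free motion of a further molecule, and the entropy so gained puts the reaction energy in free energy below the electronic one.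

In electronic energy, 46.4 kcal/mol is computed as the reaction energy of the 3-chlorophenyl member, 43.8 kcal/mol as that of the pentafluorophenyl member, so that the pentafluorophenyl member lies 2.6 kcal/mol lower.

The 3-chlorophenyl member's reaction energy in free energy amounts to 29.5 kcal/mol, the pentafluorophenyl member's to 27.1 kcal/mol, so that the pentafluorophenyl member lies 2.4 kcal/mol lower.

Run the pentafluorophenyl member's reaction forwards and the 3-chlorophenyl member's backwards, on paper: the energy of that exchange is the pentafluorophenyl member's reaction energy less the 3-chlorophenyl member's.

As the kind of energy changes, the 3-chlorophenyl member's reaction energy shifts by -16.9 kcal/mol, the pentafluorophenyl member's by -16.7 kcal/mol; the difference was -2.6 kcal/mol and becomes -2.4 kcal/mol: a change of 0.2 kcal/mol.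

For this class the count runs over 202 pairs, which draw on 139 reactions: this change of the kind of energy shifts a reaction energy by 16.5 kcal/mol and the difference within a pair by 0.4 kcal/mol, median sizes; in eight pairs out of ten the difference changes by at most 0.8 kcal/mol; ranking is possible in electronic energy for 150 pairs: in free energy the ranking comes out the same in 144, opposite in none, too close to call in 6; this pair was itself counted.

On a further pair from this class, no correction is applied: the difference in electronic energy is taken over in free energy, and eight times out of ten that misses by 0.8 kcal/mol or less; the lower member stays the lower in 144 of 150 pairs that can be ranked; one reaction energy alone shifts by 16.5 kcal/mol in the median, at least double the 0.4 kcal/mol of a difference; the 0.8 kcal/mol reflects how the differences scatter, not how accurate the harmonic treatment is.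

Carried over unchanged, this pair's difference would be off by 0.2 kcal/mol, within the 0.8 kcal/mol allowed; and the pentafluorophenyl member keeps the lower reaction energy from electronic energy to free energy.

How often such an estimate holds was counted on some computed cases of the class; for further cases it may hold less often.

B3LYP-D3(BJ)/def2-SVP puts the electronic reaction energies too high: on the same geometries ωB97M-V/def2-TZVP gives +36.0 kcal/mol for the 3-chlorophenyl member and +33.5 kcal/mol for the pentafluorophenyl member.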